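Which bonds have to be made and broken, atom label by atom label, in `C[S@@+:8]([CH2-:1])[CH2:7][CH:3](c1ccoc1)c1ccoc1>>C[S:8][CH3:1].c1cc([C:3](c2ccoc2)=[CH2:7])co1`?

The step drawn here, read from left to right, is an alpha',beta elimination of a free sulfonium ylide over five centres, the ylide carbon taking the beta hydrogen, giving an alkene and a sulfide.

What is the molecule on the left? `[CH2-:1][S@+:8](C)[CH2:7][CH:3](c1ccoc1)c1ccoc1` is overall neutral and holds two formal charges: plus on S8, minus on C1. S8 is a sulfonium centre, drawn with a defined configuration, and C1 is a carbanionic methylene bonded to it. C7 is a methylene that links S8 to C3. C3 carries H3 and two furan rings, each bonded through the ring carbon next but one to the oxygen.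

What stands on the right? There are two neutral molecules, and neither carries a formal charge on any atom. `C[S:8][CH3:1]` is dimethyl sulfide, in which S8 is no longer a stereocentre and C1 has become a methyl group. `[CH2:7]=[C:3](c1ccoc1)c1ccoc1` is an alkene with C7 as its terminal methylene and both furan rings on C3.

Which bonds are new and which are gone? H3-C1 forms. H3-C3 breaks, and C7-S8 breaks. C3-C7 rises to a double bond.

Where do the atoms that change their bonds stand in the drawing? They make up one chain, running C1, S8, C7, C3, H3, and the new bond joins the two ends of that chain. The bond that is lost at sulfur lies in the middle of it, and it separates the sulfide from the alkene.

Throughout this class one molecule becomes two; a single level serves throughout, B3LYP-D3(BJ)/def2-SVP in the gas phase, for geometries and harmonic frequencies too; each reaction energy is the difference between the separate, relaxed molecules of the two sides: what the product side has, less what the reactant side has; 298.15 K, every species an ideal gas at 1 atm. The correction of this step is -12.1 kcal/mol: its reaction energy is -38.4 kcal/mol in electronic energy and -50.5 kcal/mol in free energy. -11.1 kcal/mol is the entropy term by itself: splitting one molecule into two trades vibration for translation and rotation; zero-point energy and thermal enthalpy make up the other -1.0 kcal/mol of the correction. Taking every class together, over 8,144 computed steps in which one molecule becomes two, none larger than 24 non-hydrogen atoms, the corrections centre on a median of -15.1 kcal/mol, with four in five between -17.1 kcal/mol and -13.3 kcal/mol; for a similar step of a class not counted here: take 15.1 kcal/mol off its electronic reaction energy; margin 2.0 kcal/mol. The margin is too narrow for some kinds of splitting, though, which take off about 18 kcal/mol. In this one class 50 steps are counted: median correction -12.9 kcal/mol, four fifths of them between -13.6 kcal/mol and -11.8 kcal/mol; this step's own correction lies inside that range. The reaction energy in free energy of a further step of this class is estimated by its electronic reaction energy less 12.9 kcal/mol, the margin being 1.1 kcal/mol (how far that range reaches from its median); a margin here is on the correction alone, not on the reaction energy's own accuracy. For this step the coarser estimate is -53.5 kcal/mol, the computed value -50.5 kcal/mol: 3.0 kcal/mol away, outside the coarser rule's margin of 2.0 kcal/mol. By the class's rule the estimate is -38.4 kcal/mol less 12.9 kcal/mol, or -51.3 kcal/mol: a gap of 0.8 kcal/mol to the computed -50.5 kcal/mol, inside that rule's margin of 1.1 kcal/mol; of the two the class's rule lands nearer.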